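The step as drawn runs `C/[N+:6]([CH2-:4])=[CH:1]/[C:5](C)=O.COB(OC)[C:2]#[CH:7]>>COB(OC)[C:2]1=[CH:7][CH2:4][N:6](C)[C@@H:1]1[C:5](C)=O`. On the left-hand partner, N6 carries a methyl group and the formal positive charge. Its neighbour C4 is a methylene end with the formal negative charge. Its other neighbour C1, joined to N6 by a double bond, carries one hydrogen and an acetyl group, whose carbonyl carbon is C5. On the other partner, the alkyne carbon C2 carries a boron atom with two methoxy groups, and the alkyne carbon C7 carries one hydrogen.

Two bonds form, C1-C2 and C4-C7, and both join carbon to carbon. The boron-bearing carbon C2 goes onto the acetyl-bearing carbon C1, and the hydrogen-bearing carbon C7 goes onto the methylene carbon C4. The product is a five-membered ring with one nitrogen in it and no formal charges. C2-C7 is drawn triple on the left and double on the right, and C1-N6 is drawn double on the left and single on the right. In the product, C2 keeps the boron group, C1 keeps the acetyl group and N6 keeps its methyl group. The step drawn here, read from left to right, is a 1,3-dipolar cycloaddition of an azomethine ylide to an alkyne.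

The drawing stops there; heights and timing come from the calculation. Barriers are counted from the complex of the two partners; unless something else is named they are given in electronic energy, in the gas phase, at B3LYP-D3(BJ)/def2-SVP. The bond orders are of Wiberg's kind, in the IAO basis and the charges are IAO charges.

The atoms to watch are C1 and C2 on one side, C4 and C7 on the other. 3% into the stretch of the path in which the bonds change, the electronic energy at B3LYP-D3(BJ)/def2-SVP in the gas phase stands at 3.3 kcal/mol above the complex of the two partners; C1-C2 is 2.95 Å long (bond order 0.04), C4-C7 is 2.61 Å long (0.09).

How high is the climb? It comes out as a 7.0 kcal/mol barrier in electronic energy above the complex of the two partners at B3LYP-D3(BJ)/def2-SVP in the gas phase. Beside it stands a 10.0 kcal/mol barrier in electronic energy above the complex of the two partners at ωB97M-V/def2-TZVP//B3LYP-D3(BJ)/def2-SVP in the gas phase.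

Where does the transition state lie? The transition state lies at 26% of the stretch of the path in which the bonds change.

How far have the bond changes come there? Judged by how far the bond changes have come at the transition state, 24% on average (under 40% early, over 60% late), the transition state is early; the per cent of the stretch says where it lies on the way, which is another measure.

Which of the two new bonds has come further at that point? At the transition state, C1-C2 is less advanced than C4-C7.

Do C4-C7 and C1-C2 change together or one after the other? Along the path C4-C7 changes before C1-C2. C4-C7 is half changed at 33% of the stretch of the path in which the bonds change, and C1-C2 is half changed at 67% of that stretch. Along the path the bonds change in one stage.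

Back to C1 and C2, with C4 and C7 beside them. 75% into the stretch of the path in which the bonds change, the electronic energy at B3LYP-D3(BJ)/def2-SVP in the gas phase stands at 16.1 kcal/mol below the complex of the two partners; C1-C2 is 2.07 Å long (bond order 0.60), C4-C7 is 1.55 Å long (0.95). The point at 75% of that stretch is not the path's end: its energy stands 34.5 kcal/mol above the minimum at the product end of the path. The calculation gives a reaction energy in electronic energy between the minima at the two ends of the path at B3LYP-D3(BJ)/def2-SVP in the gas phase that comes to -50.6 kcal/mol.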